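`C[Si](C)(C)[C:7]1=[CH:8][CH2:5][C:6](=O)[O:2][CH2:3]1`

Two bonds have to be broken here, C5-C6 and C3-O2, and both are bonds of the ring. In the same step C5-C8 rises to a double bond, C7-C3 rises to a double bond, O2-C6 rises to a double bond, and C8-C7 drops to a single bond. Nothing joins two atoms that were apart in the reactant, so the job on the drawing is to take one ring apart into two molecules: `C[Si](C)(C)[C:7]1=[CH:8][CH2:5][C:6](=O)[O:2][CH2:3]1>>C[Si](C)(C)[C:7]([CH:8]=[CH2:5])=[CH2:3].O=[C:6]=[O:2]`.

The starting material is `C[Si](C)(C)C1=CCC(=O)OC1`, or with its labels, `C[Si](C)(C)[C:7]1=[CH:8][CH2:5][C:6](=O)[O:2][CH2:3]1`. It is a six-membered ring of five carbons and one oxygen. The ring double bond lies between C7 and C8. C7 carries the trimethylsilyl group and no hydrogen, and C8 carries one hydrogen. C5 is a methylene that stands between C8 and the carbonyl carbon C6. C6 holds one oxygen outside the ring and is also bonded to the ring oxygen O2, and these atoms make up the ester group. O2 is bonded to C3, a second methylene, and C3 is bonded back to C7. The silyl group therefore stands on the direct neighbour of C3, two bonds from C5.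

Two molecules come out. One is the diene `C=CC(=C)[Si](C)(C)C`, labelled `C[Si](C)(C)[C:7]([CH:8]=[CH2:5])=[CH2:3]`: a chain of four carbons running C3, C7, C8, C5, with a double bond at each end. C3 and C5 are its two methylene ends, C8 keeps its one hydrogen, and the trimethylsilyl group stays on C7, an inner carbon of the chain. The other is carbon dioxide, `O=C=O`, labelled `O=[C:6]=[O:2]`, made of C6, O2 and the oxygen that stood outside the ring. No hydrogen changes place, and the three methyl groups on silicon are the same on both sides of the arrow.

This reaction's class has a card, which rests on 34 reactions of our own computing; each is, as drawn, a retro-hetero-Diels-Alder loss of carbon dioxide from a 3,6-dihydro-2-pyranone to a diene, and has a path that joins its two ends; all of them start from a 3,6-dihydro-2-pyranone with a group at position 5. A barrier counts from the minimum at the reactant end of the path; all energies are electronic, at ωB97M-V/def2-TZVP//B3LYP-D3(BJ)/def2-SVP in the gas phase. Eight of ten barriers of the card lie between 44.6 kcal/mol and 47.2 kcal/mol; the median is 46.3 kcal/mol. Tried on its own members, each left out in turn, the median of the others misses the calculated barrier by 0.8 kcal/mol on the mean; 85% of these estimates lie within two kcal/mol. Made without this reaction, the estimate is 46.3 kcal/mol. Calculated, the barrier is 45.8 kcal/mol. Against the card's middle eight tenths this barrier lies inside the span. The estimate missed by 0.5 kcal/mol, too high; that is about as large as the card's mean error of 0.8 kcal/mol. At the saddle point, for C5-C6 the card's middle eight tenths run from 1.77 Å to 1.82 Å, the card's estimate is 1.79 Å, the calculated length 1.80 Å; for C3-O2 the card's middle eight tenths run from 2.13 Å to 2.18 Å, the card's estimate is 2.16 Å, the calculated length 2.18 Å. The saddle point is central, judged by how far the bond changes have come.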